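Which bonds have to be made and broken, and between which labelled atoms, in `CC[C:9](=[O:7])[CH2:2][B:3](C)C>>CC[C:9]([O:7][B:3](C)C)=[CH2:2]`?

As drawn, from left to right, this step is a 1,3-shift of boron from carbon to oxygen in an alpha-boryl ketone.

What is the starting molecule? It is an open-chain ketone. C9 is the carbonyl carbon, doubly bonded to O7, and it carries an ethyl group on one side and the methylene carbon C2 on the other. C2 bears two hydrogens and is bonded to B3. B3 carries two methyl groups, which gives it three carbon neighbours and no oxygen neighbour. The drawing holds no ring and no formal charge.

Which atoms react? Four atoms in a row: B3, C2, C9 and O7. B3 and O7 stand at the two ends of that row, and in the reactant they share no bond. The ethyl group on C9, the two methyl groups on B3 and the two hydrogens on C2 are the same on both sides of the drawn reaction.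

What changes along the row? B3-O7 forms, a new bond between its two ends. B3-C2 breaks. C2-C9 rises to a double bond, and C9-O7 drops to a single bond. One bond is thus made, one is broken, and two change their order between the same pairs of atoms.

What is new in the product? It has a carbon-carbon double bond with C2 as its methylene end, and O7 now links C9 to B3, which bears that oxygen and its two methyl groups.

Barriers from the reactant at its lowest located minimum, in electronic energy, in the gas phase, on geometries optimised at B3LYP-D3(BJ)/def2-SVP.

The barrier of this step: 9.0 kcal/mol at M06-2X/def2-TZVP; 9.1 kcal/mol at ωB97M-V/def2-TZVP; the move, +0.1 kcal/mol.

Over 59 steps of the class, computed alike, that change has a median of +0.5 kcal/mol; its middle eight tenths run from +0.1 kcal/mol to +1.0 kcal/mol: this step lies at the lower edge of that span.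

The class's median move, +0.5 kcal/mol, is small: what counts on a next step of this class computed alike is the allowance: the barrier at M06-2X/def2-TZVP with the median added came within 0.5 kcal/mol of the barrier at ωB97M-V/def2-TZVP in eight of ten or more of these steps.

For this step the sum is 9.5 kcal/mol and the barrier at ωB97M-V/def2-TZVP 9.1 kcal/mol: 0.4 kcal/mol apart, within the allowance; taken as it is, the barrier at M06-2X/def2-TZVP misses that at ωB97M-V/def2-TZVP by 0.1 kcal/mol; this step is itself among the 59 steps counted.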